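The question: in which two ways can `CC(=O)C=[N+]=[N-]` add to `C#CCC(=O)OC`, and how high is the barrier of each way?

Start with the atoms as drawn. In `CC(=O)[CH:5]=[N+:3]=[N-:8]` the acetyl group sits on C5, which also bears one hydrogen and is double-bonded to N3; N3 carries the positive formal charge and the terminal N8 the negative one. In `COC(=O)C[C:6]#[CH:2]` C2 and C6 are joined by a triple bond. The terminal carbon C2 bears one hydrogen, C6 carries the methylene group, and the ester group hangs on that methylene.

The two ends of the diazo group, C5 and N8, must each find one end of the triple bond, and that leaves two ways round. In the substituted carbon at nitrogen path, `CC(=O)[CH:5]=[N+:3]=[N-:8].COC(=O)C[C:6]#[CH:2]>>COC(=O)C[C:6]1=[CH:2][C@@H:5](C(C)=O)[N:3]=[N:8]1`, C5-C2 and N8-C6 form: the bare terminal carbon goes to the acetyl-bearing carbon, and the substituted alkyne carbon goes to the nitrogen. In the substituted carbon at carbon path, `CC(=O)[CH:5]=[N+:3]=[N-:8].COC(=O)C[C:6]#[CH:2]>>COC(=O)C[C:6]1=[CH:2][N:8]=[N:3][C@H:5]1C(C)=O`, C5-C6 and N8-C2 form, joining the acetyl-bearing carbon to the substituted alkyne carbon. Each drawn product holds a ring of five atoms. In both products C5-N3 drops to a single bond and the triple bond between C2 and C6 becomes a double bond.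

The forecaster reasoned that the ester group would pull only weakly on the triple bond because the methylene group would insulate it. It reasoned that C2 would then keep the larger coefficient for attack by C5. On the substituted carbon at carbon path two substituted atoms would be pressed together in the forming bond. On the substituted carbon at nitrogen path the load should be spread across the two ends, and C5 should reach the alkyne carbon that would be the more exposed one. The forecaster expected that the substituted carbon at nitrogen path would have the lower barrier.

Here the level is ωB97M-V/def2-TZVP//B3LYP-D3(BJ)/def2-SVP in the gas phase, energies are told in electronic energy and a barrier is measured from the separated molecules, save where something else is named. Turning to the two barriers, the blind forecast that the substituted carbon at nitrogen path would have the lower barrier does not hold: the barrier in electronic energy above the separated molecules at ωB97M-V/def2-TZVP//B3LYP-D3(BJ)/def2-SVP in the gas phase on the substituted carbon at carbon path, 15.9 kcal/mol, and that on the substituted carbon at nitrogen path, 15.4 kcal/mol, are about the same.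

Each path can now be followed to its transition state. In both, the reacting atoms form a ring of five atoms and the acetyl group is s-trans, its oxygen on the side of its bond to C5 away from the double bond C5-N3. The computed geometry has C5-C2 at 2.19 Å and N8-C6 at 2.27 Å at the transition state of the substituted carbon at nitrogen path, and its counterpart shows C5-C6 at 2.25 Å and N8-C2 at 2.20 Å at the transition state of the substituted carbon at carbon path.

Side by side, the barrier in electronic energy above the separated molecules at ωB97M-V/def2-TZVP//B3LYP-D3(BJ)/def2-SVP in the gas phase of the substituted carbon at nitrogen path and that of the substituted carbon at carbon path lie 0.5 kcal/mol apart, which counts as about the same. The substituted carbon at nitrogen path and the substituted carbon at carbon path lie too close to name a winner.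

What then separates the two transition states? The bond orders are of Wiberg's kind, in the IAO basis, at B3LYP-D3(BJ)/def2-SVP. On the progress of the forming bonds, the mean share of their change in bond order that the two forming bonds have made at the transition state of the substituted carbon at carbon path, 28%, and that at the transition state of the substituted carbon at nitrogen path, 29%, are about the same. As for the position on the path, the transition state is early in both paths. The balance between the two forming bonds comes next: the synchronicity at the transition state of the substituted carbon at nitrogen path, 0.88, is smaller than that at the transition state of the substituted carbon at carbon path, 0.98. Taking the bonds of the second drawn reaction, C5-C6 and N8-C2 are about equally far along at the transition state of the substituted carbon at carbon path.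

The drawn products are isomers that differ in where the methylene arm stands on the ring: next to N8 in one, next to C5 in the other. For the overall change, the reaction energy in electronic energy between the separate, relaxed molecules of the two sides at ωB97M-V/def2-TZVP//B3LYP-D3(BJ)/def2-SVP in the gas phase on the substituted carbon at carbon path, -53.1 kcal/mol, and that on the substituted carbon at nitrogen path, -52.2 kcal/mol, are about the same.

One other pair of barriers remains: the barrier in electronic energy above the separated molecules at B3LYP-D3(BJ)/def2-SVP in the gas phase on the substituted carbon at carbon path, 10.8 kcal/mol, and that on the substituted carbon at nitrogen path, 11.2 kcal/mol, are about the same.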